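`C=C[C:2]#[N+:8][O-:5].COC[C:4]#[N:1]>>C=C[c:2]1[n:8][o:5][c:4](COC)[n:1]1`

`C=C[C:2]#[N+:8][O-:5].c1coc([C:4]#[N:1])n1>>C=C[c:2]1[n:8][o:5][c:4](-c2ncco2)[n:1]1`

One class holds both reactions shown: taken from left to right as drawn, either one is a 1,3-dipolar cycloaddition of a nitrile oxide to a cyano group.

One group is exchanged between the two reactions: C4 carries a methoxymethyl group in the methoxymethyl member and an oxazol-2-yl group in the oxazol-2-yl member. On the left-hand side of each reaction stand two molecules. One is the same nitrile oxide in both members, with a vinyl group on C2, a C2-N8 triple bond, a positive formal charge on N8 and a negative one on O5. The other is a nitrile, with a C4-N1 triple bond whose carbon end bears the exchanged group. On the right-hand side stands one molecule, with a ring of five atoms in the sequence C2, N8, O5, C4, N1. This side has two bonds that the left-hand side lacks: C2-N1 and O5-C4, each a new bond between the two starting molecules. The C2-N8 and N1-C4 triple bonds are lost, each pair of atoms staying joined within the ring, and the formal charges are gone. The exchanged group sits directly on C4 on each side, an atom whose bonds change: on the cyano carbon at the left, on the ring carbon at the right. The methoxymethyl group joins C4 through its methylene carbon, the oxazol-2-yl group through the ring carbon between its oxygen and nitrogen.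

The same structures, those optimised at B3LYP-D3(BJ)/def2-SVP, are used at both levels; a difference of 1.0 kcal/mol or less is too close to call; above that, the lower reaction energy is the more negative or less positive one; either member's reaction energy is a difference between the separate, relaxed molecules of the two sides: right-hand side less left-hand side; only the level changes; the reaction energies stay electronic and in the gas phase. The methoxymethyl member's reaction energy at M06-2X/def2-TZVP amounts to -55.6 kcal/mol, the oxazol-2-yl member's to -58.7 kcal/mol; the difference comes to 3.1 kcal/mol, and the lower value belongs to the oxazol-2-yl member. The reaction energies at ωB97M-V/def2-TZVP are -59.9 kcal/mol (the methoxymethyl member) and -62.5 kcal/mol (the oxazol-2-yl member); the oxazol-2-yl member's reaction energy is the lower of the two, by 2.6 kcal/mol. On paper, the oxazol-2-yl member's reaction forwards and the methoxymethyl member's backwards add up to an exchange, whose energy is the oxazol-2-yl member's reaction energy less the methoxymethyl member's. Between M06-2X/def2-TZVP and ωB97M-V/def2-TZVP the shifts in reaction energy are -4.3 kcal/mol for the methoxymethyl member, -3.8 kcal/mol for the oxazol-2-yl member: the difference goes from -3.1 kcal/mol to -2.6 kcal/mol, a change of 0.5 kcal/mol. From 45 reactions of this class 60 pairs were formed and counted: signs aside, the median is 3.9 kcal/mol for a reaction energy's shift and 0.5 kcal/mol for a difference's change, and 1.3 kcal/mol bounds the change in eight pairs out of ten; a lower member is named at M06-2X/def2-TZVP in 39 pairs; at ωB97M-V/def2-TZVP that member stays lower in 38, gives way in none, and the call is too close in 1; this pair is part of that count. In the case of one more pair from this class, carry the difference at M06-2X/def2-TZVP over unchanged; eight times out of ten the difference at ωB97M-V/def2-TZVP lies within 1.3 kcal/mol of that; of the 39 ranked pairs the ranking survives in 38; the 0.5 kcal/mol of a difference compares with 3.9 kcal/mol for a reaction energy on its own: at least double; the counts compare one setting with the other and give no verdict on either level. For this pair the rule is off by 0.5 kcal/mol, a miss within the 1.3 kcal/mol that covers eight pairs in ten; at M06-2X/def2-TZVP as at ωB97M-V/def2-TZVP, the lower reaction energy belongs to the oxazol-2-yl member.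

How often such an estimate holds was counted on some computed cases of the class; for further cases it may hold less often.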